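Student: How high is the barrier of this step, and how much does that number depend on the level of theory?

Tutor: Let us take it slowly and begin with the structures. The ring of `COC(=O)[c:10]1[n:2][n:8][cH:1][n:7][n:9]1` has six atoms, and four of them are nitrogen. Its two carbons stand opposite each other. C10 carries the ester group and has N2 and N9 as neighbours, while C1 carries a hydrogen and has N7 and N8 as neighbours. In the other molecule, `C[C:4]#[C:6]OC`, C6 of the triple bond carries the methoxy group and C4 carries the methyl group.

Now look at the whole step as drawn: `COC(=O)[c:10]1[n:2][n:8][cH:1][n:7][n:9]1.CO[C:6]#[C:4]C>>COC(=O)[C@:10]12[N:2]=[N:8][C@H:1]([N:7]=[N:9]1)[C:4](C)=[C:6]2OC`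

Two bonds form, C10-C6 and C1-C4. On the right, C10-N9, C10-N2, N7-C1 and N8-C1 are drawn as single bonds, N2-N8 and N9-N7 as double bonds, and C6-C4 as a double bond.

The step drawn here, read from left to right, is a Diels-Alder reaction of an azine with an alkyne.

That leaves two open questions. How high does the saddle point lie above the two molecules? And how far does the number differ from one level to another?

The saddle point and the minima on both sides were optimised at B3LYP-D3(BJ)/def2-SVP, and each other level here is a single point on those structures. The level is B3LYP-D3(BJ)/def2-SVP in the gas phase, the energies are given in electronic energy and a barrier is counted from the separated molecules, unless something else is named.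

For the geometry's own level, the climb to the saddle point comes out as a barrier of 6.1 kcal/mol above the separated molecules, in electronic energy at B3LYP-D3(BJ)/def2-SVP in the gas phase. Across the whole step, the calculation has a -46.5 kcal/mol reaction energy between the separate, relaxed molecules of the two sides, in electronic energy at B3LYP-D3(BJ)/def2-SVP in the gas phase.

The first single point leaves the dispersion term out and brings a barrier of 16.2 kcal/mol above the separated molecules, in electronic energy at B3LYP/def2-SVP//B3LYP-D3(BJ)/def2-SVP in the gas phase. The step as a whole then comes to a -36.2 kcal/mol reaction energy between the separate, relaxed molecules of the two sides, in electronic energy at B3LYP/def2-SVP//B3LYP-D3(BJ)/def2-SVP in the gas phase. At B3LYP-D3(BJ)/def2-SVP, in electronic energy, the D3(BJ) dispersion term lowers the barrier, counted from the separated molecules, by 10.1 kcal/mol.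

Now we change the functional and keep the basis set. Here the climb is a barrier of 3.9 kcal/mol above the separated molecules, in electronic energy at PBE0-D3(BJ)/def2-SVP//B3LYP-D3(BJ)/def2-SVP in the gas phase. The step as a whole has a -54.8 kcal/mol reaction energy between the separate, relaxed molecules of the two sides, in electronic energy at PBE0-D3(BJ)/def2-SVP//B3LYP-D3(BJ)/def2-SVP in the gas phase. With B3LYP-D3(BJ)/def2-SVP as the reference, PBE0-D3(BJ)/def2-SVP//B3LYP-D3(BJ)/def2-SVP gives a barrier, counted from the separated molecules, that is 2.2 kcal/mol lower, in electronic energy in the gas phase.

Next we change the basis set, and the calculation brings a barrier of 7.0 kcal/mol above the separated molecules, in electronic energy at PBE0-D3(BJ)/def2-TZVP//B3LYP-D3(BJ)/def2-SVP in the gas phase. For the whole step, it has a -51.1 kcal/mol reaction energy between the separate, relaxed molecules of the two sides, in electronic energy at PBE0-D3(BJ)/def2-TZVP//B3LYP-D3(BJ)/def2-SVP in the gas phase. With B3LYP-D3(BJ)/def2-SVP as the reference, PBE0-D3(BJ)/def2-TZVP//B3LYP-D3(BJ)/def2-SVP moves the barrier, counted from the separated molecules, by no more than 0.9 kcal/mol, in electronic energy in the gas phase: the two values count as about the same.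

One level remains, and its climb is a barrier of 12.4 kcal/mol above the separated molecules, in electronic energy at ωB97M-V/def2-TZVP//B3LYP-D3(BJ)/def2-SVP in the gas phase. Beside it stands a -47.6 kcal/mol reaction energy between the separate, relaxed molecules of the two sides, in electronic energy at ωB97M-V/def2-TZVP//B3LYP-D3(BJ)/def2-SVP in the gas phase. With B3LYP-D3(BJ)/def2-SVP as the reference, ωB97M-V/def2-TZVP//B3LYP-D3(BJ)/def2-SVP gives a barrier, counted from the separated molecules, that is 6.3 kcal/mol higher, in electronic energy in the gas phase.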